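In `CN(C)C(=O)[N-:3]/[N+:7](C)=[N:8]/C.[CH:2]#[CH:9]>>CN(C)C(=O)[N:3]1[N:7](C)[N:8](C)[CH:2]=[CH:9]1` the bonds to be made are N8-C2 and N3-C9, and the multiple bonds that have to give way are N8-N7 and C2-C9. As drawn, from left to right, this step is a 1,3-dipolar cycloaddition of an azimine to an alkyne.

The azimine `C/[N:8]=[N+:7](\C)[N-:3]C(=O)N(C)C` is an open chain of three nitrogen atoms, N3, N7 and N8. N3 stands at one end of the chain, carries the formal negative charge and bears a carbonyl group, whose carbon also holds a dimethylamino group. N7 is the middle atom of the chain; it carries the formal positive charge and bears a methyl group. N8 stands at the other end, is formally neutral, bears a methyl group of its own and is joined to N7 by a double bond. The two ends of the chain therefore differ as drawn: a methyl group on N8, the carbonyl group on N3. The alkyne `[CH:2]#[CH:9]` has C2 and C9 joined by a triple bond, and each of these carbons bears one hydrogen atom.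

N8-C2 forms at the end with the methyl group, and N3-C9 forms at the end with the carbonyl group. N8-N7 drops to a single bond. C2-C9 passes from a triple bond to a double bond. N7-N3 is drawn as a single bond on both sides of the arrow. At the saddle point the reacting atoms form a ring of five atoms. New in the product `CN(C)C(=O)[N:3]1[CH:9]=[CH:2][N:8](C)[N:7]1C` is a five-membered ring of N3, N7, N8, C2 and C9, with three nitrogen atoms in a row, a carbon-carbon double bond and formal charges on none of its atoms.

Both barriers are electronic energies in the gas phase, counted from the separated molecules, on geometries from B3LYP-D3(BJ)/def2-SVP. At M06-2X/def2-TZVP this step's barrier is 15.2 kcal/mol, at ωB97M-V/def2-TZVP 15.1 kcal/mol: a move by -0.1 kcal/mol. Among the 255 steps of its class computed alike the median move is -0.9 kcal/mol; between -1.7 kcal/mol and -0.2 kcal/mol lie eight of ten: this step lies over the upper end of that span. Add the class's median to a barrier at M06-2X/def2-TZVP: in eight of ten or more of these steps the sum lay within 0.8 kcal/mol of the barrier at ωB97M-V/def2-TZVP; on a next step of the class allow for as much. Tried on this step: 14.3 kcal/mol expected, 15.1 kcal/mol found at ωB97M-V/def2-TZVP: off by 0.8 kcal/mol, inside the allowance.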